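Notes on a small ring that can fall apart two ways. The ring has four atoms, one of them oxygen, and it is a lactone. In `COC(OC)[C@:1]1(C(F)(F)F)[CH2:8][C:9](=O)[O:6]1`, C1 is the crowded corner of the drawing: it carries the trifluoromethyl group and a carbon bearing two methoxy groups, and inside the ring it is bonded to O6 and to the methylene carbon C8. C9 is the carbonyl carbon, bonded to C8 and O6, and its carbonyl oxygen stays on it on both paths. The ring closes through the sequence C1, C8, C9, O6.

Cutting a pair of opposite bonds of a four-membered ring gives two molecules, and there are two such pairs.

One way: C8-C1 breaks and O6-C9 breaks. C8-C9 rises to a double bond and C1-O6 rises to a double bond. Out come a ketene and a ketone that holds the trifluoromethyl group. Written out, that is `COC(OC)[C@:1]1(C(F)(F)F)[CH2:8][C:9](=O)[O:6]1>>COC(OC)[C:1](C(F)(F)F)=[O:6].O=[C:9]=[CH2:8]`.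

The other way: C8-C9 breaks and C1-O6 breaks. C8-C1 rises to a double bond and O6-C9 rises to a double bond. Out come carbon dioxide and an alkene that holds the trifluoromethyl group. Written out, that is `COC(OC)[C@:1]1(C(F)(F)F)[CH2:8][C:9](=O)[O:6]1>>COC(OC)[C:1](C(F)(F)F)=[CH2:8].O=[C:9]=[O:6]`.

The fork in one line: C1 ends up doubly bonded to O6 on one path and to C8 on the other, and C9 does the reverse. Every ring bond is in play on both paths, broken on one and kept on the other. The hydrogens on C8, the fluorines and the methoxy groups stay where they are drawn on both sides.

A note on the scale for bond changes: bond orders are Wiberg bond orders in the IAO basis, at B3LYP-D3(BJ)/def2-SVP. Open questions: how long are the breaking bonds at each transition state, how far has each pair come, and how high is each barrier?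

Start with the ketene. The optimised structure shows C8-C1 at 1.80 Å and O6-C9 at 2.33 Å at the transition state of the loss of a ketene path. As for bond order, on average the two breaking bonds stand at 64% of their change in bond order.

Energies come in here: unless something else is named, an energy here is an electronic energy at ωB97M-V/def2-TZVP on geometries from B3LYP-D3(BJ)/def2-SVP in the gas phase, and a barrier is counted from the reactant at its lowest located minimum. This path has a barrier on the loss of a ketene path of 53.3 kcal/mol in electronic energy above the reactant at its lowest located minimum at B3LYP-D3(BJ)/def2-SVP in the gas phase.

Now carbon dioxide. Here the optimised structure has C8-C9 at 1.82 Å and C1-O6 at 2.08 Å at the transition state of the loss of carbon dioxide path. In bond order, on average the two breaking bonds stand at 61% of their change in bond order. This path has a barrier on the loss of carbon dioxide path of 41.9 kcal/mol in electronic energy above the reactant at its lowest located minimum at B3LYP-D3(BJ)/def2-SVP in the gas phase.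

Now the two paths side by side: going from the loss of carbon dioxide path to the loss of a ketene path raises the barrier in electronic energy above the reactant at its lowest located minimum at ωB97M-V/def2-TZVP//B3LYP-D3(BJ)/def2-SVP in the gas phase by 6.7 kcal/mol, from 47.6 kcal/mol to 54.3 kcal/mol. In the calculation, the loss of carbon dioxide path is favoured over the loss of a ketene path, of the paths computed.

What sets the two transition states apart? One question at a time. How far have the breaking bonds come overall? The mean share of their change in bond order that the two breaking bonds have made at the transition state of the loss of carbon dioxide path, 61%, and that at the transition state of the loss of a ketene path, 64%, are about the same.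

How evenly do the two breaking bonds of a pair move? The synchronicity at the transition state of the loss of a ketene path, 0.66, is smaller than that at the transition state of the loss of carbon dioxide path, 0.76.

Inside each pair, which bond has moved further? At the transition state of the loss of a ketene path, O6-C9 is further along than C8-C1, and at the transition state of the loss of carbon dioxide path, C1-O6 is further along than C8-C9.

Where along the way do the saddle points stand? The transition state is late in both paths.

One thing remains to compare, the separated products of each path against the ring they came from. The reaction energy in electronic energy between the separate, relaxed molecules of the two sides at ωB97M-V/def2-TZVP//B3LYP-D3(BJ)/def2-SVP in the gas phase on the loss of carbon dioxide path, -8.1 kcal/mol, is lower than that on the loss of a ketene path, 39.7 kcal/mol.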